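On `C1CC1[N+:3](=[CH2:2])[O-:6].FC(F)(F)[CH:9]=[CH2:8]>>FC(F)(F)[C@H:9]1[CH2:2][N:3](C2CC2)[O:6][CH2:8]1` the forecaster thought of the trifluoromethyl group on C9 straight away: it should pull electron density out of the double bond, and it should leave C8 as the most electron-poor site.

As drawn, from left to right, this step is a 1,3-dipolar cycloaddition of a nitrone to an alkene.

Partner A is `[CH2:2]=[N+:3]([O-:6])C1CC1`, which bears C2, N3 and O6, and partner B is `[CH2:8]=[CH:9]C(F)(F)F`, which bears C8 and C9.

Before going on, here is what the drawing itself gives. N3 carries the cyclopropyl group and is bonded to both C2 and O6. N3 has the formal positive charge and O6 the formal negative charge. C9 carries the trifluoromethyl group and is doubly bonded to the methylene end C8. Two bonds form, C2-C9 and O6-C8, and a five-membered ring closes. C2-N3 drops to a single bond, and C9-C8 drops to a single bond as well.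

The forecaster judged the nitrone to be richest at its oxygen. It reasoned that the contact from O6 to C8 should be the leading interaction. The O6-C8 bond should then be the more advanced of the two at the transition state, and C2-C9 should lag behind it. The forecaster guessed a length for each of the two forming bonds on those lines. It pictured both as still long relative to their final values. That should place the transition state around the middle of the path. On the barrier the forecaster reasoned that the electron-poor alkene should bring it down relative to an unactivated one. It guessed a value for the enthalpy barrier above the complex of the two partners.

Now the calculation, one item at a time, with geometry to begin. How long are the two forming bonds at the transition state? Start with the carbon-carbon contact, where the optimised structure has C2-C9 measuring 2.16 Å at the transition state. The forecast of 2.30 Å for C2-C9 came out 0.14 Å too long, which counts as a hit. For scale, the path closes with C2-C9 measuring 1.54 Å at the product end of the path. Now the carbon-oxygen contact, with O6-C8 measuring 2.06 Å at the transition state. The forecast of 2.08 Å for O6-C8 came out 0.02 Å too long, which counts as a hit. For scale again, the path closes with O6-C8 measuring 1.44 Å at the product end of the path.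

How far have the bonds come? Bond orders are the measure for this. By bond order is meant the Wiberg bond order in the IAO basis, by charge the IAO charge, at B3LYP-D3(BJ)/def2-SVP. In the calculation, the transition state carries C2-C9 with a bond order of 0.40 at the transition state and O6-C8 with a bond order of 0.39. Also in the ring stand C2-N3 with a bond order of 1.37, C9-C8 with a bond order of 1.48 and N3-O6 with a bond order of 1.21. As progress, on average the two forming bonds stand at 40% of their change in bond order. The path has a single stage. As to where the transition state lies along the path, the blind forecast that the transition state would be central holds: the saddle point is central.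

Which frontier orbitals lie closer together? Partner A comes with the HOMO of partner A at -6.1 eV at B3LYP-D3(BJ)/def2-SVP and the LUMO of partner A at -0.7 eV at B3LYP-D3(BJ)/def2-SVP. Partner B comes with the HOMO of partner B at -8.4 eV at B3LYP-D3(BJ)/def2-SVP and the LUMO of partner B at -0.9 eV at B3LYP-D3(BJ)/def2-SVP. The gap from the HOMO of partner A to the LUMO of partner B at B3LYP-D3(BJ)/def2-SVP, 5.3 eV, is smaller than the gap from the HOMO of partner B to the LUMO of partner A at B3LYP-D3(BJ)/def2-SVP, 7.6 eV. Charge on the partners comes next: partner A has given up 0.06 e of charge at the transition state, and partner B has taken up 0.06 e of charge at the transition state.

Energies last. What follows is enthalpy at ωB97M-V/def2-TZVP on geometries from B3LYP-D3(BJ)/def2-SVP in the gas phase, with each barrier counted from the complex of the two partners, wherever nothing else is named. Which of the partners bends at the greater cost? The electronic distortion energy of partner B at B3LYP-D3(BJ)/def2-SVP in the gas phase, 10.6 kcal/mol, is smaller than that of partner A, 13.5 kcal/mol. The interaction between the distorted partners belongs in the same count. The 13.5 kcal/mol of electronic energy to distort partner A, the 10.6 kcal/mol of electronic energy to distort partner B and the electronic interaction energy of -19.2 kcal/mol between them add up to the barrier of 4.9 kcal/mol in electronic energy above the separated molecules at B3LYP-D3(BJ)/def2-SVP in the gas phase. How much does the step give back between its two ends? From end to end, the step comes to a -25.9 kcal/mol reaction energy between the minima at the two ends of the path, in enthalpy at ωB97M-V/def2-TZVP//B3LYP-D3(BJ)/def2-SVP in the gas phase. And how high is the climb from the complex? The calculation arrives at a barrier of 14.6 kcal/mol above the complex of the two partners, in enthalpy at ωB97M-V/def2-TZVP//B3LYP-D3(BJ)/def2-SVP in the gas phase. The blind forecast of 13.5 kcal/mol for the barrier in enthalpy above the complex of the two partners at ωB97M-V/def2-TZVP//B3LYP-D3(BJ)/def2-SVP in the gas phase came out 1.1 kcal/mol too low, which counts as a hit.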